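`C/[CH:9]=[CH:4]/[CH2:7][O:2]/[CH:3]=[CH:6]/c1cccc(C#N)c1`

The ring in which the bonds change has six atoms, C9, C4, C7, O2, C3 and C6, and it appears in this reaction: `C/[CH:9]=[CH:4]/[CH2:7][O:2]/[CH:3]=[CH:6]/c1cccc(C#N)c1>>C[C@H:9]([CH:4]=[CH2:7])[C@H:6](c1cccc(C#N)c1)[CH:3]=[O:2]`.

What joins these atoms in the reactant? They form an open chain. O2 stands in the middle and links C7 to C3. C4 and C9 share a double bond, and so do C3 and C6. C9 carries a methyl group, and C6 carries the benzene ring with its cyano group. The two ends of the chain, C6 and C9, share no bond.

Which bonds must change to reach the product? C6-C9 forms, which closes the ring, and O2-C7 breaks. Around the ring, C3-O2 rises to a double bond and C7-C4 rises to a double bond. C6-C3 drops to a single bond, and C4-C9 drops to a single bond. The product carries an aldehyde group at C3 and a terminal double bond at C7.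

The step drawn here, read from left to right, is a Claisen-type [3,3]-sigmatropic rearrangement of an allyl vinyl or allyl aryl ether, sulfide or amine.

What shape does the ring take at the saddle point? The calculation finds a chair.

How high does that saddle point stand? To put a number on it, the terms need fixing: unless something else is named, an energy here is an electronic energy at ωB97M-V/def2-TZVP on geometries from B3LYP-D3(BJ)/def2-SVP in the gas phase and a barrier is counted from the reactant at its lowest located minimum. On these terms, the climb comes out as a 30.8 kcal/mol barrier at ωB97M-V/def2-TZVP//B3LYP-D3(BJ)/def2-SVP in the gas phase, in electronic energy, above the reactant at its lowest located minimum.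

Does the same saddle point carry the same number at other levels of theory? Here the structures stay as they are and only the energy evaluation changes: one set of structures, the saddle point and the minima on both sides as optimised at B3LYP-D3(BJ)/def2-SVP, gives a barrier in electronic energy above the reactant at its lowest located minimum in the gas phase of 24.8 kcal/mol at B3LYP-D3(BJ)/def2-SVP, 29.2 kcal/mol at B3LYP/6-31G(d), 23.4 kcal/mol at B3LYP-D3(BJ)/def2-TZVP, 28.2 kcal/mol at PBE0-D3(BJ)/def2-SVP and 30.8 kcal/mol at ωB97M-V/def2-TZVP.

How does each of these compare with the level that produced the geometries? One comparison changes the functional and the basis set: from B3LYP-D3(BJ)/def2-SVP to B3LYP/6-31G(d)//B3LYP-D3(BJ)/def2-SVP the barrier, counted from the reactant at its lowest located minimum, rises by 4.4 kcal/mol; both barriers are in electronic energy in the gas phase. Another keeps the functional and changes the basis set: from B3LYP-D3(BJ)/def2-SVP to B3LYP-D3(BJ)/def2-TZVP//B3LYP-D3(BJ)/def2-SVP the barrier, counted from the reactant at its lowest located minimum, falls by 1.4 kcal/mol; both barriers are in electronic energy in the gas phase. A third changes the functional and keeps the basis set: from B3LYP-D3(BJ)/def2-SVP to PBE0-D3(BJ)/def2-SVP//B3LYP-D3(BJ)/def2-SVP the barrier, counted from the reactant at its lowest located minimum, rises by 3.4 kcal/mol; both barriers are in electronic energy in the gas phase.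

Where does the step lead?

The geometry search ends with a reaction energy of -9.3 kcal/mol at B3LYP-D3(BJ)/def2-SVP in the gas phase, in electronic energy, between the minima at the two ends of the path.

The path closes on a reaction energy of -13.1 kcal/mol at ωB97M-V/def2-TZVP//B3LYP-D3(BJ)/def2-SVP in the gas phase, in electronic energy, between the minima at the two ends of the path.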